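Bonds to make and break in `CC(C)(C)C[C:8](C)=[O+:2][BH3-:9]>>CC(C)(C)C[C@H:8](C)[O:2][BH2:9]`: H9-C8 forms, B9-H9 breaks. The step drawn here, read from left to right, is a hydride shift from boron to carbon in the Lewis adduct of a borane and a carbonyl compound.

Left side first, in my own shorthand: C8 is the carbonyl carbon of a ketone, carrying a methyl group and a methylene that leads on to a tert-butyl group. O2 is double-bonded to C8, is also bound to B9, and has a formal plus charge. B9 holds three hydrogens, H9 among them, and has a formal minus charge.

Right side: H9 passes from B9 to C8, and C8-O2 drops to a single bond. The product is a neutral alkoxyborane with no formal charges. C8 now has four different substituents (the former H9, the methyl group, the methylene and O2), so it is a stereocentre, drawn as one configuration. B9 ends up with two hydrogens and O2.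

All energies are electronic energies in the gas phase; only the level of the energy changes: the geometries are those of B3LYP-D3(BJ)/def2-SVP; reaction energies are differences between the reactant and the product, each at its lowest located minimum. At M06-2X/def2-TZVP this step's reaction energy is -32.8 kcal/mol; at ωB97M-V/def2-TZVP it is -30.9 kcal/mol: a shift of +1.9 kcal/mol. Among the 253 steps counted for this class, the shift has a median of +2.2 kcal/mol, eight of ten from +1.8 kcal/mol to +2.6 kcal/mol; among those counted, this step lies inside that span. For a further step in this class, the estimate of the reaction energy at ωB97M-V/def2-TZVP is the value at M06-2X/def2-TZVP plus 2.2 kcal/mol, allowing 0.4 kcal/mol, as far as that span reaches from the median; the margin tells how well the one level can stand in for the other in this class, not how accurate either is. On this step: -32.8 kcal/mol plus 2.2 kcal/mol gives -30.6 kcal/mol, where ωB97M-V/def2-TZVP gives -30.9 kcal/mol; the difference, 0.3 kcal/mol, is inside the margin.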